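Three sets of bonds are at issue in the reactant `[CH2:7]1[C@H:1]2[N:9]1[CH2:2]C21CC1`. In channel 1, C2-H2 breaks and N9-H2 forms. In channel 2, C7-H7 breaks and N9-H7 forms. In channel 3, C7-C1 and N9-C2 break and C1-C2 forms. With labels, the three reactions read `C1CC12[C@H]1C[N:9]1[CH2:2]2>>C1CC12[C@H]1C[NH+:9]1[CH-:2]2`, `C1CC12C[N:9]1[C@@H]2[CH2:7]1>>C1CC12C[NH+:9]1[C@@H]2[CH-:7]1` and `C1CC12[CH2:2][N:9]1[CH2:7][C@H:1]21>>C1CC12[CH2:2][C@@H:1]2[N:9]=[CH2:7]`. The drawn structures give the setting. N9 is a ring nitrogen bonded to three carbon atoms: the methylene carbons C2 and C7 and the methine carbon C1. C7, C1 and N9 make up a three-membered ring; C2 is bonded to the spiro carbon that also carries a cyclopropane. Channels 1 and 2 are both hydrogen shifts from a methylene carbon to the neighbouring nitrogen, and each product is drawn with a positive formal charge on N9 and a negative one on the carbon that gave up its hydrogen. The two differ in the carbon atom involved: C2 in channel 1, C7 of the three-membered ring in channel 2. Channel 3 moves no hydrogen; its product `[CH2:7]=[N:9][C@H:1]1[CH2:2]C12CC2` is drawn uncharged, with a double bond between N9 and C7 and a new cyclopropane closed by C1-C2. The questions are these. How far has each changing bond come at each saddle point? How evenly do the bonds of one channel change? How high is each barrier?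

The geometry comes before the energies. For the hydrogen shift from C2, the optimised saddle point has 1.10 Å for N9-H2 and 1.53 Å for C2-H2 at the transition state of channel 1. For the shift from C7, the corresponding values are 1.14 Å for N9-H7 and 1.40 Å for C7-H7 at the transition state of channel 2. In channel 3 the reacting atoms form a ring of four atoms at the transition state, with 1.70 Å for C1-C2 and 1.51 Å for C7-C1 and 2.14 Å for N9-C2 at the transition state of channel 3.

A word on the measure of bond change: bond orders are Wiberg bond orders in the IAO basis, at B3LYP-D3(BJ)/def2-SVP on the data set's geometries. By this measure, the two forming and breaking bonds have made 69% of their change in bond order on average at the transition state of channel 1, and the transition state of channel 1 is late. Likewise, the two forming and breaking bonds have made 64% of their change in bond order on average at the transition state of channel 2, and the transition state of channel 2 is late. For the skeletal rearrangement, the three forming and breaking bonds have made 49% of their change in bond order on average at the transition state of channel 3, and the transition state of channel 3 is central. Do its three bonds change evenly? Within this one picture, at the transition state of channel 3, C1-C2 is further along than C7-C1, and at the transition state of channel 3, C7-C1 is less advanced than N9-C2. Set side by side, the channels stand in rising order of the synchronicity at the transition state: channel 3, 0.62; channel 1, 0.96, and channel 2, 0.98, about the same.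

For the energies, the level is ωB97X-D3/def2-TZVP in the gas phase and the energies are given in electronic energy, unless something else is named; a barrier is counted from the reactant as the data set optimised it. The energies at ωB97X-D3/def2-TZVP are those of the data set of Grambow, Pattanaik and Green; the set checked for each saddle point that the motion of the imaginary mode fits the bonds that change and reports no path followed down from any of them; bond orders, charges and any energy named at B3LYP-D3(BJ)/def2-SVP are ours, on the data set's geometries. The product sides are placed as follows, in rising order of the reaction energy in electronic energy at ωB97X-D3/def2-TZVP in the gas phase (between the two sides as the data set optimised them): channel 3, -6.4 kcal/mol; channel 2, 48.7 kcal/mol; channel 1, 59.4 kcal/mol. The barriers of the three channels come out in rising order of the barrier in electronic energy at ωB97X-D3/def2-TZVP in the gas phase (above the reactant as the data set optimised it): channel 2, 67.0 kcal/mol; channel 3, 73.0 kcal/mol; channel 1, 89.5 kcal/mol. For the two hydrogen shifts, the barrier in electronic energy at ωB97X-D3/def2-TZVP in the gas phase (above the reactant as the data set optimised it) of channel 2 lies 22.5 kcal/mol below that of channel 1. No winner is named among these channels: the data set holds further channels from this reactant that are not told here. For the shift from C7 and the rearrangement, the barrier in electronic energy at ωB97X-D3/def2-TZVP in the gas phase (above the reactant as the data set optimised it) of channel 3 lies 6.0 kcal/mol above that of channel 2.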